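`O=[S@@:8]1[CH2:6][CH:7]=[CH:1][C@H:3](c2ncco2)[O:4]1>>O=[S:8]=[O:4].c1coc(/[CH:3]=[CH:1]/[CH:7]=[CH2:6])n1`

`O=[N+]([O-])c1cccc([C@H:3]2[CH:1]=[CH:7][CH2:6][S@@:8](=O)[O:4]2)c1>>O=[N+]([O-])c1cccc(/[CH:3]=[CH:1]/[CH:7]=[CH2:6])c1.O=[S:8]=[O:4]`

Read from left to right, both reactions drawn here are of one class: each is a retro-hetero-Diels-Alder loss of sulfur dioxide from a sultine to a diene.

In both reactions the reactant holds the same ring of six atoms, which runs S8, C6, C7, C1, C3, O4 and closes back to S8. S8 bears an oxygen outside the ring, C6 is a methylene carbon, C7 and C1 are joined by the ring's double bond, and C3 carries one hydrogen and the varied group. C3 and S8 are stereocentres as drawn. Two bonds break, C6-S8 and C3-O4, and no bond forms between atoms that were apart. C6-C7 rises to a double bond. C1-C3 rises to a double bond. O4-S8 rises to a double bond. C7-C1 drops to a single bond. The varied group stands directly on C3, which is one end of the breaking C3-O4 bond. C6, an end of the other breaking bond, lies at the opposite end of the four-carbon chain from C3. In the oxazol-2-yl member the group is a five-membered oxazole ring, joined to C3 through the carbon between its nitrogen and its oxygen. In the 3-nitrophenyl member it is a benzene ring joined to C3, with a nitro group meta to that link. Each reaction gives sulfur dioxide, built from S8, O4 and the oxygen outside the ring, and a diene running C6, C7, C1, C3, with a terminal methylene at C6 and the group on C3. The C1-C3 double bond is trans as drawn.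

A gap is called only where it is larger than 1.0 kcal/mol; the kind of energy and the medium stay the same throughout: electronic energy, in the gas phase; for either member a barrier is the height above the reactant at its lowest located minimum; each structure is the one optimised at B3LYP-D3(BJ)/def2-SVP, whatever the level of its energy.

At B3LYP-D3(BJ)/def2-SVP, the oxazol-2-yl member has a barrier of 14.5 kcal/mol and the 3-nitrophenyl member one of 17.2 kcal/mol; between the two lies a gap of 2.7 kcal/mol, the oxazol-2-yl member being the lower.

The barriers at ωB97M-V/def2-TZVP are 19.4 kcal/mol for the oxazol-2-yl member and 20.7 kcal/mol for the 3-nitrophenyl member; the gap is 1.3 kcal/mol, and the lower barrier is the oxazol-2-yl member's.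

Between B3LYP-D3(BJ)/def2-SVP and ωB97M-V/def2-TZVP the two barriers move by +4.9 kcal/mol (the oxazol-2-yl member) and +3.5 kcal/mol (the 3-nitrophenyl member); with its sign, as the 3-nitrophenyl member's barrier less the oxazol-2-yl member's, the gap reads +2.7 kcal/mol and then +1.3 kcal/mol: a move of 1.4 kcal/mol.

With 240 pairs of 221 reactions of this class counted, a gap moves by 0.4 kcal/mol in the median where a barrier moves by 5.6 kcal/mol (sizes alone), and by 1.2 kcal/mol or less in eight pairs of ten; of the 117 pairs whose gap is called at B3LYP-D3(BJ)/def2-SVP, the order at ωB97M-V/def2-TZVP is the same in 87, the reverse in 1 and too close to call in 29; this pair is one of those counted.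

Should a further pair of this class come up, the gap at B3LYP-D3(BJ)/def2-SVP stands for the gap at ωB97M-V/def2-TZVP, give or take 1.2 kcal/mol in eight cases of ten; against a gap's 0.4 kcal/mol, a barrier's own median move is 5.6 kcal/mol: twice as much or more; these numbers leave aside how near either level comes to the truth.

Here the gap moves by 1.4 kcal/mol, which is beyond the allowance of 1.2 kcal/mol; the oxazol-2-yl member has the lower barrier at B3LYP-D3(BJ)/def2-SVP and at ωB97M-V/def2-TZVP alike: the order holds.

How often such an estimate holds was counted on some computed cases of the class; for further cases it may hold less often.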